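`C/[CH:4]=[CH:6]/[CH:5]=[CH2:3].O=C1OC(=O)[CH:2]=[CH:8]1`

What changes in the exo Diels-Alder step of maleic anhydride when the methyl group on C4 of the diene is replaced by a nitro group?

Let us begin with what the drawings show. With its reacting atoms labelled, the methyl diene is `C/[CH:4]=[CH:6]/[CH:5]=[CH2:3]`, the nitro diene is `O=[N+]([O-])/[CH:4]=[CH:6]/[CH:5]=[CH2:3]`, and both meet the same partner, `O=C1OC(=O)[CH:2]=[CH:8]1`. Read along the diene chain and you pass C4, C6, C5 and C3, with the varied group on C4 and only hydrogen on the other three. In the anhydride, C2 and C8 are the two alkene carbons, each joined to a carbonyl group. C3-C8 forms at one end of the diene and C4-C2 forms at the other, and the reacting atoms form a ring of six atoms. C8-C2, C3-C5 and C6-C4 each drop to a single bond, while C5-C6 rises to a double bond. The varied group sits directly on C4, an atom that forms a new bond.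

What might one foresee from this alone? The forecaster reasoned that the anhydride would be the acceptor and that the reaction would go faster the richer the diene. It expected the methyl group to act as a mild donor that would raise the highest occupied orbital of the diene. The forecaster thought the nitro group would drain electron density from the diene and pull that orbital down. It reasoned that C4 would then be electron-poor and would have to bond to an already electron-poor alkene carbon. The forecaster concluded that the methyl diene would have the lower barrier. It also guessed how wide the gap would be.

Energies are given in electronic energy at ωB97M-V/def2-TZVP//B3LYP-D3(BJ)/def2-SVP in the gas phase, unless something else is named, and a barrier is counted from the separated molecules. The blind forecast that the methyl member would have the lower barrier holds: the barrier in electronic energy above the separated molecules at ωB97M-V/def2-TZVP//B3LYP-D3(BJ)/def2-SVP in the gas phase for the methyl member, 13.1 kcal/mol, is lower than that for the nitro member, 18.6 kcal/mol. Put as one difference, the barrier in electronic energy above the separated molecules at ωB97M-V/def2-TZVP//B3LYP-D3(BJ)/def2-SVP in the gas phase of the nitro member lies 5.5 kcal/mol above that of the methyl member. On the size of that gap, the blind forecast of 6.0 kcal/mol for the gap by which the methyl member would lie below the other, both barriers taken in electronic energy above the separated molecules at ωB97M-V/def2-TZVP//B3LYP-D3(BJ)/def2-SVP in the gas phase, came out 0.5 kcal/mol too large, which counts as a hit.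

Now let us look at the two transition states. The group stands on C4. The bond to ask about is C4-C2, and then C3-C8. The bond orders are of Wiberg's kind, in the IAO basis, at B3LYP-D3(BJ)/def2-SVP. The two members are about the same in the mean share of their change in bond order that the two forming bonds have made, the share of its change in bond order that C3-C8 has made and the share of its change in bond order that C4-C2 has made, all at the transition state. Within the nitro member, C3-C8 and C4-C2 are about equally far along at the transition state of the nitro member.

Where on the path do the two transition states stand? The transition state is early in both members. And how evenly do the bonds change? Here the synchronicity at the transition state of the nitro member, 0.94, is larger than that at the transition state of the methyl member, 0.88.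

Next, look at where the step ends, in `C[C@H]1C=CC[C@@H]2C(=O)OC(=O)[C@@H]21` for the methyl member and `O=C1OC(=O)[C@H]2CC=C[C@H]([N+](=O)[O-])[C@@H]12` for the nitro member. The reaction energy in electronic energy between the separate, relaxed molecules of the two sides at ωB97M-V/def2-TZVP//B3LYP-D3(BJ)/def2-SVP in the gas phase for the methyl member, -45.3 kcal/mol, is higher than that for the nitro member, -46.9 kcal/mol.

One last view of the barriers remains, from the geometry's own method: the barrier in electronic energy above the separated molecules at B3LYP-D3(BJ)/def2-SVP in the gas phase for the methyl member, 5.8 kcal/mol, is lower than that for the nitro member, 11.5 kcal/mol.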